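A: Take the step as drawn: `c1ccc2CCc3ccccc3[C@@H]3C[N:6]4CC[C@@H](C[C@@H]4c1c23)C(C)(C)C.C[CH2:5][Br:2]>>CC(C)(C)[C@H]1CC[N@@+:6]2([CH2:5]C)C[C@H]3c4ccccc4CCc4cccc(c43)[C@H]2C1.[Br-:2]`. In the substrate N6 carries three carbons, two of them methylene groups and one a ring carbon with a single hydrogen, and a tert-butyl group stands elsewhere on the ring system. In the bromoethane C5 carries a methyl group, two hydrogens and Br2.

B: And on the other side?

A: In the product N6 bears four carbons and a formal positive charge, and Br2 is a bromide anion. So N6-C5 forms and C5-Br2 breaks.

A: In kind, the step is a halide displacement at carbon by a tertiary amine.

B: Two questions, then. How high is the saddle point between these two sides? And does one number describe it, or does that depend on the kind of energy and the zero of the count?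

A: Fix the terms first: the zero is the separated molecules, with gas-phase electronic energy, save where noted.

A: Both energies and geometries stem from a neural network potential named OrbMol v2.

B: And the height?

A: The saddle point carries a 24.3 kcal/mol barrier, in electronic energy, above the isolated molecules. The barrier rests on one starting conformer.

B: That is the bare electronic energy. What comes with free energy?

A: The barrier from the separate molecules goes up by 14.0 kcal/mol as free energy (low modes treated after Grimme, 298 K, 1 atm) replaces electronic energy. The saddle point then carries a 38.3 kcal/mol barrier, in free energy, above the separated molecules.

B: What does that treatment of low modes do?

A: It gives each vibration an entropy between that of a harmonic oscillator and that of a free rotor, and the softer the vibration, the closer to the rotor; zero-point energy and enthalpy stay harmonic.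

B: Two molecules meet in this step. From where else can the count run?

A: With the other zero the same saddle point carries a 29.9 kcal/mol barrier, in electronic energy, above the complex of the two partners. The electronic barrier is 5.6 kcal/mol higher from the complex of both partners than from the separated molecules.

B: And in free energy, with that zero?

A: There the saddle point carries a 32.2 kcal/mol barrier, in free energy, above the complex of the two partners. The potential was built to copy ωB97M-V with def2-TZVPD.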